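Start with me at the reactant end of the path, where no bond has started to change, and take the step as drawn: `C[N-:6][N+:4]#[C:7]C(F)(F)F.Clc1cccc([C:8]#[N:1])c1>>C[n:6]1[n:4][c:7](C(F)(F)F)[n:1][c:8]1-c1cccc(Cl)c1`. The step drawn here, read from left to right, is a 1,3-dipolar cycloaddition of a nitrile imine to a nitrile. So what do you have in front of you? Two separate molecules. The nitrile imine is `C[N-:6][N+:4]#[C:7]C(F)(F)F`, and you can read it along its chain. A methyl group sits on N6, which carries the formal negative charge. N6 is bonded to N4, which carries the formal positive charge. N4 is joined to C7 by a triple bond, and C7 bears a trifluoromethyl group. The nitrile is `Clc1cccc([C:8]#[N:1])c1`. Its C8 is joined to N1 by a triple bond, and C8 sits on a benzene ring that carries a chlorine at the position meta to the cyano group. N1 bears no group, and neither does N4.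

Now, what has to happen to reach the product, `C[n:6]1[n:4][c:7](C(F)(F)F)[n:1][c:8]1-c1cccc(Cl)c1`? C7-N1 forms, joining the carbon that bears the trifluoromethyl group to the nitrogen of the cyano group. N6-C8 forms, joining the methylated nitrogen to the cyano carbon. Count round the product and you get N6, N4, C7, N1, C8 and back to N6: a five-membered ring of three nitrogens and two carbons. Nothing breaks in this step: every pair of atoms joined at the start stays joined. And the triple bonds? C7-N4 and N1-C8 are drawn triple in the reactants, and in the product each is a bond inside that ring. N4-N6 stands in that ring as well, between the two neighbouring nitrogens. Where do the groups end up? The methyl group stays on N6, the trifluoromethyl group on C7 and the chlorophenyl ring on C8. So C7 and C8 flank N1, and C8 stands next to the methylated N6, while N4 and N1 remain without a group. At the saddle point the reacting atoms form a ring of five atoms. How far along the path do the two new bonds stand there, and where does this step stand among others of its class?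

Energies are electronic, at B3LYP-D3(BJ)/def2-SVP in the gas phase, counted from the complex of the two partners; how far a bond has come means the share made of its change in Wiberg bond order between the path's two ends. The barrier comes to 11.0 kcal/mol, the reaction energy to -80.1 kcal/mol. The saddle point has C7-N1 at 2.03 Å (bond order 0.30) and N6-C8 at 2.50 Å (bond order 0.14). On the mean the two forming bonds have come 17% of their way at the saddle point; the 47 steps of its class computed alike show a median of 17%, eight of ten between 15% and 18%: this step lies at that median. Of these steps the half with a reaction energy of -78.0 kcal/mol or under has its saddle points at a median of 17%, the other half at 17%: within a point of each other: in this class the two halves do not part; this step is of the more downhill half. Taken class by class, 154 classes computed alike: the classes' saddle points lie at a median of 26% in the third with the most downhill median reaction energies (-108.0 kcal/mol to -35.0 kcal/mol), 39% in the middle third, 51% in the third at the uphill end (-10.0 kcal/mol to +38.3 kcal/mol); this step's class, at -78.0 kcal/mol, belongs to the first third; for related steps textbooks know this direction, the more downhill the earlier the saddle point, as the Hammond postulate. In this step's class the bonds have come within 2 points of the class's median in eight of ten or more of the steps: so much to allow for on a next step of the class.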